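`CC(C)[C@@H]1[C@@H]([N+](=O)[O-])[C@:5]2(C)[N:4]=[N:9][C@H:1]1[N:6]=[N:7]2`

The two bonds that have to be broken are C5-N7 and N6-C1, in the reaction `CC(C)[C@@H]1[C@@H]([N+](=O)[O-])[C@:5]2(C)[N:4]=[N:9][C@H:1]1[N:6]=[N:7]2>>CC(C)[C@@H]1[C@@H]([N+](=O)[O-])[C:5](C)=[N:4][N:9]=[CH:1]1.[N:6]#[N:7]`. As drawn, from left to right, this step is a retro-Diels-Alder loss of dinitrogen from the bicyclic adduct of an azine and an alkene. The reactant `CC(C)[C@H]1[C@H:1]2[N:9]=[N:4][C@:5](C)([N:7]=[N:6]2)[C@@H]1[N+](=O)[O-]` is a bicycle with two bridgehead carbons, C5 and C1, joined by three bridges of two atoms each, and any two of the bridges make up a six-membered ring. One bridge consists of N4 and N9, double-bonded to each other, with N4 on C5 and N9 on C1. A second consists of N6 and N7, also double-bonded to each other, with N7 on C5 and N6 on C1. The third consists of two saturated carbons: the one bonded to C5 carries a nitro group, and the one bonded to C1 carries an isopropyl group. Bridgehead C5 bears a methyl group and bridgehead C1 bears a hydrogen. The bridge of N6 and N7 leaves as dinitrogen `[N:6]#[N:7]`, in which N7-N6 rises to a triple bond. The other product, `C[C:5]1=[N:4][N:9]=[CH:1][C@H](C(C)C)[C@H]1[N+](=O)[O-]`, has a single six-membered ring, made up of C5, N4, N9, C1 and the two saturated carbons. In this ring C5-N4 rises to a double bond, C1-N9 rises to a double bond, and N9-N4 drops to a single bond. Barriers from the reactant at its lowest located minimum, in electronic energy, in the gas phase, on geometries optimised at B3LYP-D3(BJ)/def2-SVP. The barrier of this step: 9.8 kcal/mol at M06-2X/def2-TZVP; 11.2 kcal/mol at ωB97M-V/def2-TZVP; the move, +1.4 kcal/mol. For that change the class's median is +1.3 kcal/mol over 376 steps computed alike; eight of ten lie between +1.2 kcal/mol and +1.5 kcal/mol; this step lies inside that span. What carries over to a next step computed alike is the barrier at M06-2X/def2-TZVP plus the class's median, with an allowance of 0.2 kcal/mol, as an estimate of the barrier at ωB97M-V/def2-TZVP: eight of ten or more of the counted steps lay inside. Left as it stands, this step's 9.8 kcal/mol at M06-2X/def2-TZVP lies 1.4 kcal/mol from its barrier at ωB97M-V/def2-TZVP; once the median is added the distance is 0.1 kcal/mol (the sum: 11.1 kcal/mol): within the allowance. This step belongs to the 376 steps counted.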